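Let us stand at the reactant end, where every bond is still as drawn. You have two molecules. One is `C[N-:9][N+:7]#[C:2]C(F)(F)F`: a chain in which N9 carries a methyl group and a formal negative charge, N7 carries the formal positive charge, and C2 bears the trifluoromethyl group. The other is `C/[CH:8]=[CH:1]/[N+](=O)[O-]`: an alkene with a methyl group on C8 and a nitro group on C1. The product is `C[N:9]1[N:7]=[C:2](C(F)(F)F)[C@@H:8](C)[C@@H:1]1[N+](=O)[O-]`, a five-membered ring.

What has to happen to get there? Read it off the drawings. C2-C8 forms, and N9-C1 forms; these two new bonds close the ring. C8-C1 drops to a single bond. The methyl group and the nitro group end up on neighbouring ring carbons, and the trifluoromethyl group stays on C2, which is now doubly bonded to N7.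

That leaves you with questions that the drawings cannot settle. Where on the path does the energy reach its top, and how high is that top? Do the two new bonds change one after the other, and if they do, which goes first? We will walk along the path and look.

Two conventions, so that you know what each number means. For the bonds, by bond order is meant the Wiberg bond order in the IAO basis, by charge the IAO charge. For the energies, what follows is electronic energy at B3LYP-D3(BJ)/def2-SVP in the gas phase wherever nothing else is named, with each barrier counted from the complex of the two partners.

Now the walk. Keep your eyes on the two gaps that must close, the one between C2 and C8 and the one between N9 and C1. At the stop we make on the way up, 25% into the stretch of the path in which the bonds change, the electronic energy at B3LYP-D3(BJ)/def2-SVP in the gas phase stands at 5.8 kcal/mol above the complex of the two partners; C2-C8 is 2.28 Å long (bond order 0.24), N9-C1 is 2.63 Å long (0.12).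

How high is the top itself? The computed path has a barrier of 5.9 kcal/mol in electronic energy above the complex of the two partners at B3LYP-D3(BJ)/def2-SVP in the gas phase. Taking the same geometries to a second method, you get a barrier of 8.9 kcal/mol in electronic energy above the complex of the two partners at ωB97M-V/def2-TZVP//B3LYP-D3(BJ)/def2-SVP in the gas phase.

And where does that top lie? In the calculation, the transition state comes at 29% of the stretch of the path in which the bonds change.

Go on past it, toward the ring. Look again at the same two pairs of atoms, and read each length next to its bond order. At our second stop, 76% into the stretch of the path in which the bonds change, the electronic energy at B3LYP-D3(BJ)/def2-SVP in the gas phase stands at 23.6 kcal/mol below the complex of the two partners; C2-C8 is 1.60 Å long (bond order 0.92), N9-C1 is 1.99 Å long (0.66).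

You now have both gaps at two places on the path, and you can set the entries side by side yourself. One question is still open: what is the sequence of the two new bonds? Following the bond orders from one end to the other, along the path C2-C8 changes before N9-C1.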